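`CN(C[CH2:8][CH2:6][NH2:7])[C:9]#[N:5]`

Six atoms make up the ring in which the bonds change: H7, N7, C6, C8, C9 and N5. In the reactant `CN(C[CH2:8][CH2:6][NH2:7])[C:9]#[N:5]` the primary amino nitrogen N7 carries H7 and is bonded to the methylene carbon C6, whose neighbour is the methylene carbon C8. The cyano group, C9 and N5, sits on the tertiary nitrogen that also bears a methyl group. Read against the products `CN1C[CH2:8]/[C:9]1=[N:5]\[H]` and `[NH:7]=[CH2:6]`, two bonds form, C8-C9 and N5-H7, and two bonds break, C6-C8 and N7-H7. The new bond C8-C9 closes a four-membered ring in the cyclic product. C6-N7 rises to a double bond in the small imine that is split off, and C9-N5 drops to a double bond. What the drawing leaves open is how the four changes are distributed at the saddle point. How long are the four bonds there, and which of them has come furthest?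

The saddle point and the energies are the RGD1 data set's: electronic energies at B3LYP-D3/TZVP in the gas phase, each side as the set optimised it, each molecule on its own. The set assigned the saddle point to this reaction with a trained classifier and reports no path followed from it at a DFT level. Bond orders (Wiberg, IAO basis) and IAO charges are ours, at B3LYP-D3(BJ)/def2-SVP on the set's geometries.

The optimised saddle point has C8-C9 at 2.12 Å and N5-H7 at 1.37 Å and C6-C8 at 2.53 Å and N7-H7 at 1.18 Å at the transition state. Lengths of bonds between unlike atoms do not compare directly, and the bond orders offer a common scale. For the carbon skeleton, C6-C8 stands at 73% of its change in bond order, whereas C8-C9 stands at 44% of its change in bond order. In the calculation, at the transition state, C6-C8 is further along than C8-C9. For the hydrogen held between the two nitrogen atoms, N7-H7 stands at 40% of its change in bond order at the transition state, and N5-H7 stands at 37% of its change in bond order; by the criterion used, N7-H7 and N5-H7 are about equally far along at the transition state. The cleavage of the carbon chain can also be set against the hydrogen transfer: at the transition state, N7-H7 is less advanced than C6-C8. As an overall figure, on average the four forming and breaking bonds stand at 49% of their change in bond order at the transition state, and the transition state is central.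

How high does this saddle point lie? The computed result is a barrier of 73.5 kcal/mol above the reactant. How do the two sides compare? The fragmentation comes with a reaction energy of 28.7 kcal/mol. For the back reaction of the two products this leaves a 44.8 kcal/mol reverse barrier above the separate products.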